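The forecaster thought of the nitro group straight away: it should drain electron density from the whole conjugated chain. The step at issue is drawn as `O=[N+]([O-])/[CH:7]=[CH:5]/[CH:9]=[CH2:1].Brc1ccc(C[CH:3]=[O:6])cc1>>O=[N+]([O-])[C@H:7]1[CH:5]=[CH:9][CH2:1][O:6][C@H:3]1Cc1ccc(Br)cc1`.

As drawn, from left to right, this step is a hetero-Diels-Alder reaction of a diene with a heterodienophile.

Partner A is `[CH2:1]=[CH:9]/[CH:5]=[CH:7]/[N+](=O)[O-]`, which bears C1, C5, C7 and C9, and partner B is `[O:6]=[CH:3]Cc1ccc(Br)cc1`, which bears C3 and O6.

What do the drawings alone say? On the left stand an open chain of four carbons with the nitro group on C7, and an aldehyde whose carbonyl carbon C3 carries a methylene group, which links it to a benzene ring with a bromine atom at the opposite position. On the right, one ring of six atoms holds C7, C5, C9, C1, O6 and C3. Two new bonds close it, C7-C3 and C1-O6. C7-C5, C9-C1 and C3-O6 each drop to a single bond, and C5-C9 rises to a double bond. The nitro group stays on C7, and the arm with the benzene ring stays on C3.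

Which atom should lead the attack? The forecaster judged the diene to be the electron-poor partner. It expected the aldehyde oxygen, with its lone pairs, to be the electron-rich end. The forecaster reasoned that C1, the far terminus of the chain, should be the most electrophilic site. O6 should therefore reach C1 first, and C1-O6 should be the more developed contact.

And the other new bond? C7 carries the nitro group, and C3 is the carbonyl carbon. The forecaster judged both atoms electron-poor, and it reasoned that two such atoms would be reluctant to bond. C7-C3 should then stay well behind C1-O6, and it should be the longer of the two forming distances at the saddle point.

What sort of saddle point would that make? Bond formation should be partial at both centres. The forecaster pictured a ring part of the way closed, and it concluded that the transition state would be central rather than clearly early or late.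

How high should the climb be? The forecaster reasoned that an unactivated aldehyde would be a poor partner. With no catalyst or solvent to assist, the barrier should stand above that of an all-carbon cycloaddition with matched partners, and it should stay below that of a forbidden or stepwise alternative.

Now the calculation takes over, one question at a time. Does the path pause on its way to the ring? The path has a single stage, and along the path C7-C3 and C1-O6 change together.

How long are the forming bonds at the saddle point? This transition state is endo, and its reacting atoms form a ring of six. The optimised structure has a C7-C3 distance of 2.11 Å at the transition state. The forecast of 2.48 Å for C7-C3 is 0.37 Å longer than the calculated value. The other forming bond comes in at a C1-O6 distance of 1.94 Å. The forecast of 1.98 Å for C1-O6 is 0.04 Å longer than the calculated value and counts as a hit. For scale, the ring as finished has a C7-C3 distance of 1.55 Å at the product end of the path and a C1-O6 distance of 1.42 Å.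

How far has the bonding been rearranged at that point? Bond orders are Wiberg bond orders in the IAO basis and charges are IAO charges, at B3LYP-D3(BJ)/def2-SVP. Along the chain of partner A the saddle point shows a C5-C9 bond order of 1.47 at the transition state, a C7-C5 bond order of 1.34 and a C9-C1 bond order of 1.40. In the carbonyl of partner B the same structure has a C3-O6 bond order of 1.44. Of the new bonds, the bond order of C7-C3 at the transition state, 0.41, and that of C1-O6, 0.40, are about the same. Measured from one end of the path to the other, C7-C3 stands at 44% of its change in bond order at the transition state, and C1-O6 stands at 42% of its change in bond order. The two bonds are thus more evenly developed than the forecaster expected when it put C7-C3 well behind C1-O6. On average the two forming bonds stand at 43% of their change in bond order, alongside a synchronicity of 0.98 at the transition state. The blind forecast that the transition state would be central holds: this is a central transition state.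

Does charge pass between the partners on the way? Partner A has given up 0.11 e of charge at the transition state, and partner B has taken up 0.11 e of charge at the transition state.

What remains is the price of the climb. The setting, unless another is named: electronic energy, ωB97M-V/def2-TZVP//B3LYP-D3(BJ)/def2-SVP, the gas phase, with a barrier measured from the separated molecules. Each partner has to be distorted into its transition-state geometry, and that has a price. The electronic distortion energy of partner B at B3LYP-D3(BJ)/def2-SVP in the gas phase, 12.0 kcal/mol, is smaller than that of partner A, 28.4 kcal/mol. Their contact brings an electronic interaction energy of -27.1 kcal/mol between the two distorted partners at the transition state at B3LYP-D3(BJ)/def2-SVP in the gas phase. Over the whole step comes a -27.9 kcal/mol reaction energy at ωB97M-V/def2-TZVP//B3LYP-D3(BJ)/def2-SVP in the gas phase, in electronic energy, between the separate, relaxed molecules of the two sides.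

The first figure for the climb itself is a 13.4 kcal/mol barrier at B3LYP-D3(BJ)/def2-SVP in the gas phase, in electronic energy, above the separated molecules. The second figure is a 20.2 kcal/mol barrier at ωB97M-V/def2-TZVP//B3LYP-D3(BJ)/def2-SVP in the gas phase, in electronic energy, above the separated molecules. The blind forecast of 28.0 kcal/mol for the barrier in electronic energy above the separated molecules at ωB97M-V/def2-TZVP//B3LYP-D3(BJ)/def2-SVP in the gas phase lies 7.8 kcal/mol over the calculated value.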